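I start with what is drawn. The reactant is `Nc1coc(=O)[nH]1`, with labels `Nc1[nH][c:5](=[O:9])o[cH:7]1`. It is a ring of five atoms. C5 carries the exocyclic oxygen O9 as a double bond. On one side of C5 sits the ring nitrogen with its hydrogen, on the other the ring oxygen. That ring oxygen is joined to C7, and C7 bears H7. The next ring carbon carries the amino group.

Now the product, `Nc1[nH][c:5]([OH:9])[o+][c-:7]1`. The former H7 sits on O9. C7 has a formal negative charge and the ring oxygen a formal positive one. Two bonds are at stake as drawn. C7-H7 breaks. O9-H7 forms. No bond of the ring skeleton opens. I count the cycle that the hydrogen must close: H7, C7, the ring oxygen, C5, O9. Five atoms.

What would one expect from this alone? The forecaster reasoned that the product with its separated charges should lie high in energy, so the transition state should be late. It reasoned that H7 must leave C7 before it can approach O9, so the breaking bond should change earlier than the forming one. The forecaster thought that a single moving hydrogen with an intact ring should give a smooth path in one stage. For the barrier the forecaster expected a value above that of ordinary hydrogen shifts, since it would combine the cost of breaking the bond to carbon with the cost of making the charged product.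

Now I walk the path. Two conventions before any value. On energies: energies are given in electronic energy at B3LYP-D3(BJ)/def2-SVP in the gas phase, unless something else is named, and a barrier is counted from the minimum at the reactant end of the path. On bonds: bond orders are Wiberg bond orders in the IAO basis.

I look at H7 between its two partners on the way up: at 21% of the stretch of the path in which the bonds change the electronic energy at B3LYP-D3(BJ)/def2-SVP in the gas phase is 129.9 kcal/mol above the minimum at the reactant end of the path, with O9-H7 at 1.52 Å (bond order 0.14), C7-H7 at 1.32 Å (0.74).

Where is the top? The calculation gives a barrier of 143.2 kcal/mol in electronic energy above the minimum at the reactant end of the path at B3LYP-D3(BJ)/def2-SVP in the gas phase. Beside it stands a barrier of 139.5 kcal/mol in electronic energy above the minimum at the reactant end of the path at ωB97M-V/def2-TZVP//B3LYP-D3(BJ)/def2-SVP in the gas phase. On the height: the blind forecast of 62.0 kcal/mol for the barrier in electronic energy above the minimum at the reactant end of the path at B3LYP-D3(BJ)/def2-SVP in the gas phase came out 81.2 kcal/mol too low.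

Where on the path does that top sit? The calculation places it plainly: the transition state lies at 41% of the stretch of the path in which the bonds change. On the position: the blind forecast that the transition state would be late does not hold: judged by how far the bond changes have come, the transition state is central.

Next I ask how the two bonds to H7 share the work. For the bond to carbon, C7-H7 reaches half of its change at 39% of the stretch of the path in which the bonds change. For the bond to oxygen, O9-H7 reaches half of its change at 41% of that stretch. On the sequence: the blind forecast that C7-H7 would change before O9-H7 along the path does not hold: along the path C7-H7 and O9-H7 change together.

I step past the top and look at H7 again, now on the oxygen side: at 52% of the stretch of the path in which the bonds change the electronic energy at B3LYP-D3(BJ)/def2-SVP in the gas phase is 139.6 kcal/mol above the minimum at the reactant end of the path, with O9-H7 at 1.13 Å (bond order 0.58), C7-H7 at 1.69 Å (0.27).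

One question is left, the course of the path as a whole. On its shape: the blind forecast that the path would run in one stage holds: along the path the bonds change in one stage.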